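`C/[CH:3]=[C:2](/N)[N:1]=[C:7](N)N`

Two bonds have to be made here: C7-C2 forms and C3-N1 forms. Nothing is marked as breaking outright. The price is paid by two double bonds: C2-C3 drops to a single bond, and C7-N1 drops to a single bond as well.

The starting material is `C/[CH:3]=[C:2](/N)[N:1]=[C:7](N)N`, an open chain. N1 sits in the middle, bonded to C2 on one side and to C7 on the other. C2 carries an amino group and is joined to C3, which bears the methyl group. C7 carries two amino groups. The product is `C[CH:3]1[N:1]2[C:7](N)(N)[C:2]21N`. Tracing its atoms, N1, C7 and C2 make one three-membered ring, and N1, C2 and C3 make a second one. The two small rings share the bond between N1 and C2, so the product is a bicyclic skeleton built from four atoms.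

At the saddle point the reacting atoms form a ring of four atoms: C3, C2, C7 and N1. All structures, the saddle point and the minima on both sides of it, were optimised at B3LYP-D3(BJ)/def2-SVP in the gas phase; the other levels are single points on them.

What does a synthetic chemist want to ask of such a step? How high is the barrier for folding an open chain into two fused three-membered rings? How does that number depend on the level at which it is evaluated? And what does the product cost against the starting material?

A word on conventions comes before any energy: what follows is electronic energy at B3LYP-D3(BJ)/def2-SVP in the gas phase wherever nothing else is named, with each barrier counted from the minimum at the reactant end of the path.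

On the barrier, keeping the structures of the saddle point and of the minima on both sides as B3LYP-D3(BJ)/def2-SVP gave them, the barrier in electronic energy above the minimum at the reactant end of the path in the gas phase is 88.0 kcal/mol at B3LYP-D3(BJ)/def2-SVP, 88.9 kcal/mol at B3LYP/def2-SVP and 87.0 kcal/mol at M06-2X/def2-TZVP.

Next come the reaction energies, taken in the same order of levels. For the geometry's own level the calculation finds a reaction energy of 54.8 kcal/mol in electronic energy between the minima at the two ends of the path at B3LYP-D3(BJ)/def2-SVP in the gas phase. The second level yields a reaction energy of 55.0 kcal/mol in electronic energy between the minima at the two ends of the path at B3LYP/def2-SVP//B3LYP-D3(BJ)/def2-SVP in the gas phase. The third level returns a reaction energy of 46.4 kcal/mol in electronic energy between the minima at the two ends of the path at M06-2X/def2-TZVP//B3LYP-D3(BJ)/def2-SVP in the gas phase.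

That leaves the shift of the barrier against the geometry's own level: going from B3LYP-D3(BJ)/def2-SVP to B3LYP/def2-SVP//B3LYP-D3(BJ)/def2-SVP, in electronic energy in the gas phase, moves the barrier, counted from the minimum at the reactant end of the path, by 0.9 kcal/mol, which counts as about the same.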